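How far can the median of a class stand in for one of its members? The question is put here to a single rearrangement, starting from its drawings.

What does the reactant look like? In `C[NH:8][CH:6](C)[C:7](N)(N)[OH:3]` the nitrogen N8 carries a methyl group and is bonded to C6, a carbon that also bears a methyl group. C6 is bonded to C7, and C7 holds two amino groups and the oxygen O3 of a hydroxyl group.

What has changed in the product? In `C[NH:8][C:7](N)(N)[CH:6](C)[OH:3]` N8 is bonded to C7 and O3 is bonded to C6. The two substituents have traded places across the bond between the two carbons. C7-N8 forms and C6-O3 forms; C7-O3 breaks and C6-N8 breaks. The reacting atoms C6, C7, O3 and N8 make a ring of four atoms at the transition state.

To which class does this exchange belong, and over what are its numbers counted? The members of the class share this much: C7-N8 and C6-O3 form, and C7-O3 and C6-N8 break, from one reactant molecule, in the RGD1 data set, computed anew at B3LYP-D3(BJ)/def2-SVP. Nothing else is shared by rule. The numbers of the class are counted over the 52 reactions of this class from the RGD1 data set that we have computed anew, each with a path of our own that joins its two ends.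

Where does the class place its barriers? A convention comes before the number: energies are given in electronic energy at ωB97M-V/def2-TZVP//B3LYP-D3(BJ)/def2-SVP in the gas phase, unless something else is named, and a barrier is counted from the minimum at the reactant end of the path. On that footing the anchor is a median barrier of the class of 80.5 kcal/mol in electronic energy above the minimum at the reactant end of the path. It is a median, and it is not this reaction's barrier.

What does the card say for this reaction when the reaction itself is kept out of the count? Here the class card's estimate of 80.3 kcal/mol for the barrier in electronic energy above the minimum at the reactant end of the path at ωB97M-V/def2-TZVP//B3LYP-D3(BJ)/def2-SVP in the gas phase, made without this reaction, came out 8.7 kcal/mol too low. How well does this way of estimating do across the class? The count over the class yields a mean absolute error of 4.8 kcal/mol for the card's own estimate of the barrier in electronic energy (the median of the other members), each member left out in turn.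

What does the calculation on the reaction itself find? The climb to the saddle point comes out as a barrier of 89.0 kcal/mol in electronic energy above the minimum at the reactant end of the path at ωB97M-V/def2-TZVP//B3LYP-D3(BJ)/def2-SVP in the gas phase. Between the two ends of the path lies a reaction energy of 4.7 kcal/mol in electronic energy between the minima at the two ends of the path at ωB97M-V/def2-TZVP//B3LYP-D3(BJ)/def2-SVP in the gas phase.

Can the lengths at the saddle point be estimated in the same way? The class has, for the oxygen's two bonds, a median C6-O3 length of 2.27 Å at the transition states of the class and a median C7-O3 length of 2.32 Å. For the breaking bond of the nitrogen it has a median C6-N8 length of 1.68 Å.

How do the card's lengths for the two forming bonds stand against this saddle point? For the nitrogen's new bond, the class card's estimate of 1.69 Å for C7-N8 at the transition state, made without this reaction, came out 0.62 Å too short. For the oxygen's new bond, the class card's estimate of 2.27 Å for C6-O3 at the transition state, made without this reaction, came out 0.34 Å too long.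

And the two breaking bonds? For the oxygen's old bond, the class card's estimate of 2.32 Å for C7-O3 at the transition state, made without this reaction, came out 0.06 Å too long. For the nitrogen's old bond, the class card's estimate of 1.68 Å for C6-N8 at the transition state, made without this reaction, came out 0.32 Å too short.

What, then, are the four distances in the ring of this reaction's own saddle point? The optimised structure has 2.31 Å for C7-N8 and 1.93 Å for C6-O3 and 2.26 Å for C7-O3 and 2.00 Å for C6-N8 at the transition state.

How do the oxygen's two contacts compare there? In this structure C6-O3 at the transition state, 1.93 Å, is shorter than C7-O3, 2.26 Å.

Which of the four bonds has changed furthest? On the measure used, the bond orders are of Wiberg's kind, in the IAO basis, at B3LYP-D3(BJ)/def2-SVP. Of the two breaking bonds, C7-O3 is further along than C6-N8 at the transition state. Of the two forming bonds, at the transition state, C7-N8 is less advanced than C6-O3.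

Where along the path does this saddle point lie? By the calculation, the transition state is central.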